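The question is this: for the step `C[NH:9][N:6](C)[CH:8]=O>>C/[N:9]=[N:6]/C.O=[CH2:8]`, which bonds change, how high is the barrier, where on the path does the transition state lie, and do the bonds change together or one after the other?

The answer starts at the reactant end of the path, with `C[NH:9][N:6](C)[CH:8]=O`. N9 carries a methyl group and H9. N6 carries a methyl group and the carbon C8, and C8 holds an oxygen by a double bond and has a hydrogen of its own. N6 and N9 are joined by a single bond. On the other side of the arrow stand two molecules, `C/[N:9]=[N:6]/C` and `O=[CH2:8]`. The first has a double bond between the two nitrogens, each still with its methyl group. The second has the former H9 on C8, beside the hydrogen that C8 carried from the start, and the carbon-oxygen double bond is drawn on both sides.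

Reading the two sides against each other gives the list of changes. C8-H9 is the one new bond. N9-H9 and N6-C8 break, and N6-N9 rises to a double bond. N9 and C8 are both bonded to N6 and have no bond to each other, and H9 passes between these two atoms that share a neighbour. The transition state has a ring of four atoms, made up of H9, N9, N6 and C8.

That leaves the open matters. How high does the path go? At what point on it does the transition state stand? Do the two bonds at H9 move as a pair, and where does N6-C8 stand beside them?

For the energies, barriers are counted from the minimum at the reactant end of the path; unless something else is named they are given in electronic energy, in the gas phase, at B3LYP-D3(BJ)/def2-SVP. For the bonds, the bond orders are of Wiberg's kind, in the IAO basis.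

The atom to watch on the climb is H9, with N9 on one side, C8 on the other and N6-C8 next to them. In the calculation, at 52% of the stretch of the path in which the bonds change the electronic energy at B3LYP-D3(BJ)/def2-SVP in the gas phase is 87.5 kcal/mol above the minimum at the reactant end of the path, with C8-H9 at 1.39 Å (bond order 0.39), N9-H9 at 1.51 Å (0.43), N6-C8 at 1.56 Å (0.81).

What do the two bonds at H9 do relative to each other? Along the path N9-H9 and C8-H9 change together. Of the two, N9-H9 reaches half of its change at 51% of the stretch of the path in which the bonds change, and C8-H9 reaches half of its change at 53% of that stretch.

Where is the top of the climb? The transition state lies at 59% of that stretch, and judged by how far the bond changes have come, the transition state is late. The climb to it comes out as a barrier in electronic energy above the minimum at the reactant end of the path at B3LYP-D3(BJ)/def2-SVP in the gas phase that comes to 92.2 kcal/mol. Beside it stands a barrier in electronic energy above the minimum at the reactant end of the path at ωB97M-V/def2-TZVP//B3LYP-D3(BJ)/def2-SVP in the gas phase that comes to 94.5 kcal/mol.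

How do the bonds at H9 compare with N6-C8 at that point? C8-H9 is further along than N6-C8 at the transition state, and at the transition state, N6-C8 is less advanced than N9-H9. For N6-C8 itself, N6-C8 reaches half of its change at 66% of the stretch of the path in which the bonds change. Does the path pause anywhere on the way? The path runs in one stage.

The same three bonds are worth one further look on the far side of the transition state, with the ring of four atoms in mind. At 99% of the stretch of the path in which the bonds change the electronic energy at B3LYP-D3(BJ)/def2-SVP in the gas phase is 60.9 kcal/mol above the minimum at the reactant end of the path, with C8-H9 at 1.13 Å (bond order 0.89), N9-H9 at 2.21 Å (0.01), N6-C8 at 2.03 Å (0.21). The point at 99% of that stretch is not the path's end: its energy stands 24.8 kcal/mol above the minimum at the product end of the path. The step as drawn comes with a reaction energy of 36.1 kcal/mol in electronic energy between the minima at the two ends of the path at B3LYP-D3(BJ)/def2-SVP in the gas phase.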